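Note to self, start from the drawing: `C[C:5]1(C)[N:3]=[N:2][C:6]2(CCC2)[S:4]1>>C[C:5](C)=[S+:4][C-:6]1CCC1.[N:3]#[N:2]`. C5 carries two methyl groups beside its bonds to N3 and S4; C6 is the spiro atom of a cyclobutane ring, with N2 and S4 as its remaining two neighbours.

As drawn, from left to right, this step is a loss of dinitrogen from a 2,5-dihydro-1,3,4-thiadiazole to a reactive thiocarbonyl ylide, which goes on to a thiirane in the Barton-Kellogg olefination.

The reactant has a five-membered ring, with C5 bonded to N3, N3 double-bonded to N2, N2 bonded to C6, and S4 bridging C6 and C5. Two bonds break in this step, C5-N3 and N2-C6, and the five-membered ring opens up. N3 and N2 leave as one molecule of dinitrogen, their bond going from double to triple. In the other product, C5, S4 and C6 make an open three-atom chain. C5-S4 rises to a double bond. S4 now bears a formal positive charge, and C6, the ring carbon of the cyclobutane, bears a formal negative charge.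

Geometries from B3LYP-D3(BJ)/def2-SVP; on them electronic energies in the gas phase, barriers from the reactant at its lowest located minimum. The barrier of this step: 30.1 kcal/mol at B3LYP-D3(BJ)/def2-SVP; 25.9 kcal/mol at B3LYP-D3(BJ)/def2-TZVP; the move, -4.2 kcal/mol. In its class 36 steps are computed alike, median move -4.2 kcal/mol; eight of ten moves range from -5.2 kcal/mol to -3.7 kcal/mol: this step lies inside that span. The class's median added to the barrier at B3LYP-D3(BJ)/def2-SVP estimates the barrier at B3LYP-D3(BJ)/def2-TZVP for a next step computed alike, 1.0 kcal/mol being the allowance: for eight of ten or more of the counted steps the allowance was enough. If nothing is added, this step's barrier at B3LYP-D3(BJ)/def2-SVP is 4.2 kcal/mol off the one at B3LYP-D3(BJ)/def2-TZVP; the class's median added gives a sum of 25.9 kcal/mol, 0.0 kcal/mol away: within the allowance. This step belongs to the 36 steps counted.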